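Which bonds have to be made and broken in the step `COC(=O)[C:6]1=[C:9](N(C)C(C)=O)[C@@H:3]2O[C@H:8]1[CH:2]=[CH:5]2>>COC(=O)[C:6]#[C:9]N(C)C(C)=O.o1[cH:3][cH:5][cH:2][cH:8]1`, and between which labelled atoms? As drawn, from left to right, this step is a retro-Diels-Alder loss of an alkyne from a 7-oxanorbornadiene to a furan.

C3-C9 and C8-C6 break, and no bond forms between two atoms that are unbonded in the reactant. The reactant `COC(=O)[C:6]1=[C:9](N(C)C(C)=O)[C@H:3]2[CH:5]=[CH:2][C@@H:8]1O2` is bicyclic: a six-membered carbon ring of C6, C9, C3, C5, C2 and C8, with one oxygen atom bridging C3 and C8. The bridge divides it into two five-membered rings that share the oxygen, C3 and C8. The six-membered ring holds two carbon-carbon double bonds, C6-C9 and C5-C2. C3 and C8 each carry one hydrogen atom. C6 carries a methyl ester group, and C9 carries an amide nitrogen, which in turn bears a methyl group and an acetyl group. One product, the alkyne `COC(=O)[C:6]#[C:9]N(C)C(C)=O`, consists of C6 and C9 with those two groups at its ends. C6-C9 rises to a triple bond. The other product, the furan `[cH:2]1[cH:5][cH:3]o[cH:8]1`, is a five-membered ring of the oxygen, C3, C5, C2 and C8, where C3 and C8 are the ring carbons bonded to oxygen. In that ring C3-C5 and C2-C8 gain double-bond character, and C5-C2 drops to a single bond.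

The comparison is of electronic energies in the gas phase; both levels are run on one set of geometries, from B3LYP-D3(BJ)/def2-SVP; each reaction energy is taken between the separate, relaxed molecules of the two sides. The reaction energy of this step is 19.7 kcal/mol at B3LYP-D3(BJ)/def2-SVP, 13.9 kcal/mol at B3LYP-D3(BJ)/def2-TZVP, a shift of -5.8 kcal/mol. Over 242 counted steps of this class, the median shift is -4.5 kcal/mol, with eight of ten between -6.1 kcal/mol and -3.8 kcal/mol; among those counted, this step lies inside that span. Given a further step of the class, the estimate of the reaction energy at B3LYP-D3(BJ)/def2-TZVP is the value at B3LYP-D3(BJ)/def2-SVP less 4.5 kcal/mol, give or take 1.6 kcal/mol, as far as that span reaches from the median; the margin tells how well the one level can stand in for the other in this class, not how accurate either is. Applied to this step, the rule turns 19.7 kcal/mol into 15.2 kcal/mol (less 4.5 kcal/mol), against 13.9 kcal/mol at B3LYP-D3(BJ)/def2-TZVP; the difference, 1.3 kcal/mol, is inside the margin. On the same geometries the more reliable ωB97M-V/def2-TZVP gives this step a reaction energy of +22.5 kcal/mol.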